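What the forecaster could see in this case was limited to the structures, the bonds that change, the level, the medium and the question asked; it could see no computed number of any kind. The reaction as drawn is `C=C(c1ccccc1)/[CH:4]=[CH:2]\[CH:9]=[CH:3]/[CH2:5]C>>C=C(c1ccccc1)[CH2:4]/[CH:2]=[CH:9]\[CH:3]=[CH:5]\C`. As drawn, from left to right, this step is a [1,5]-sigmatropic hydrogen shift. H5 stands on C5, which also carries a methyl group, and C5 is joined through C3, C9 and C2 to C4. In the reactant the double bonds lie between C2 and C4 and between C3 and C9, and C4 is attached to a carbon that bears a phenyl ring and a terminal methylene group. H5-C5 breaks and H5-C4 forms. In the product C4 is saturated, and the double bonds lie between C2 and C9 and between C3 and C5. The drawings leave three questions open: how high the barrier is, how long the two bonds to H5 are at the saddle point, and what the transition state looks like.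

The forecaster pictured six electrons moving in a closed loop through the five carbons and the migrating hydrogen. It expected H5 to bridge C4 and C5 through two partial bonds. The forecaster assumed that bringing the chain ends together would carry no large conformational penalty. The forecaster reasoned that the reactant's long conjugated array would be cut once C4 became saturated. The methyl group on the new double bond should repay only part of that loss, and the step should therefore be uphill. An uphill step should push the saddle point toward the product side. The new bond to C4 should then be a little shorter than the dying bond to C5, and the cyclic arrangement should keep the two lengths close. The same loss of conjugation should raise the barrier a little above that of the unsubstituted chain, and the methyl group on C5 would compensate only in part. The forecaster concluded that the transition state would be central.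

The calculation now takes these questions in turn. What follows is electronic energy at ωB97M-V/def2-TZVP on geometries from B3LYP-D3(BJ)/def2-SVP in the gas phase wherever nothing else is named, with each barrier counted from the reactant at its lowest located minimum. The surrounding medium comes up ahead of the height itself. Going from the gas phase to the SMD (solvation model based on density) continuum model of toluene at B3LYP-D3(BJ)/def2-SVP, in electronic energy, moves the barrier, counted from the reactant at its lowest located minimum, by 0.3 kcal/mol, which counts as about the same. In parallel, going from the gas phase to the SMD (solvation model based on density) continuum model of acetonitrile at B3LYP-D3(BJ)/def2-SVP, in electronic energy, moves the barrier, counted from the reactant at its lowest located minimum, by 0.4 kcal/mol, which counts as about the same. Now the height itself. The barrier in electronic energy above the reactant at its lowest located minimum in the gas phase, always with the saddle point and the minima on both sides as optimised at B3LYP-D3(BJ)/def2-SVP, comes to 35.5 kcal/mol at B3LYP-D3(BJ)/def2-SVP, 38.3 kcal/mol at M06-2X/def2-TZVP, 38.0 kcal/mol at ωB97X-D/6-311+G(d,p), 36.6 kcal/mol at ωB97X-D/def2-SVP and 38.2 kcal/mol at ωB97M-V/def2-TZVP. The blind forecast of 35.0 kcal/mol for the barrier in electronic energy above the reactant at its lowest located minimum at ωB97M-V/def2-TZVP//B3LYP-D3(BJ)/def2-SVP in the gas phase was 3.2 kcal/mol too low.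

The geometry of the saddle point is the next matter. This structure has a single imaginary frequency of 1493i cm-1, and the path has a single stage. The breaking bond opens the path with H5-C5 at 1.10 Å at the reactant end of the path. The optimised saddle point has H5-C5 at 1.43 Å at the transition state. The forecast of 1.45 Å for H5-C5 was 0.02 Å too long, which counts as a hit. For the forming bond, the other end of the path has H5-C4 at 1.10 Å at the product end of the path. The optimised saddle point has H5-C4 at 1.48 Å at the transition state. The forecast of 1.42 Å for H5-C4 was 0.06 Å too short, which counts as a hit. H5-C4 at the transition state, 1.48 Å, is longer than H5-C5, 1.43 Å. The motion of the hydrogen can also be divided between the two bonds. Of the stretching of the two forming and breaking bonds in the imaginary mode, H5-C4 makes up 49%, and of the stretching of the two forming and breaking bonds in the imaginary mode, H5-C5 makes up 51%.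

The electronic description needs one convention: by bond order is meant the Wiberg bond order in the IAO basis, by charge the IAO charge, at B3LYP-D3(BJ)/def2-SVP. Three atoms at the centre of the shift can be compared between the two points of the path. The migrating hydrogen has 0.13 e on H5 at the reactant end of the path and 0.13 e on H5 at the transition state. The carbon it leaves has -0.23 e on C5 at the reactant end of the path and -0.18 e on C5 at the transition state. The carbon it reaches has -0.15 e on C4 at the reactant end of the path and -0.21 e on C4 at the transition state.

Along the chain, the new double bonds have a bond order of 1.39 for C5-C3 and a bond order of 1.51 for C9-C2. The old double bonds have a bond order of 1.41 for C3-C9 and a bond order of 1.31 for C2-C4. How far have the two bonds to the hydrogen come? Their orders are a bond order of 0.43 for H5-C4 and a bond order of 0.47 for H5-C5. H5-C4 stands at 46% of its change in bond order, and H5-C5 stands at 51% of its change in bond order. On average the two forming and breaking bonds stand at 48% of their change in bond order. The saddle point also has a synchronicity of 0.95 at the transition state. The blind forecast that the transition state would be central holds: this is a central transition state.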